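Two methyl groups and one cyclopentyl group sit on or next to the reacting atoms in `C[C:7](=[O:1])[C:6](C1CCCC1)=[C:4]=[O:9].C[C:10]#[CH:8]>>C[c:7]1[o:1][c:10](C)[cH:8][c:4](=[O:9])[c:6]1C1CCCC1`. On the left, C7 carries a methyl group and is doubly bonded to O1. C6, joined to C7, bears the cyclopentyl group and is doubly bonded to C4, which is doubly bonded in turn to O9. In the partner, C10 and C8 share a triple bond, with a methyl group on C10 and a hydrogen on C8. Two bonds must form, O1-C10 and C4-C8. O1 and C4 stand in `C[C:7](=[O:1])[C:6](=[C:4]=[O:9])C1CCCC1`, C10 and C8 in `[CH:8]#[C:10]C`. The product has a six-membered ring of O1, C7, C6, C4, C8 and C10, with the methyl groups on C7 and C10 and the cyclopentyl group on C6.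

As drawn, from left to right, this step is a [4+2] cycloaddition of an alpha-oxoketene with an alkyne to a 4H-pyran-4-one.

The saddle point and the minima on both sides were optimised at B3LYP-D3(BJ)/def2-SVP, and each further level is a single point on those structures. How high does the saddle point lie at each level? What reaction energy does each level give? And how far does each barrier lie from the one at the level of the geometry? Energies are given in electronic energy at B3LYP-D3(BJ)/def2-SVP in the gas phase, unless something else is named, and a barrier is counted from the separated molecules.

The calculation finds a barrier in electronic energy above the separated molecules at B3LYP-D3(BJ)/def2-SVP in the gas phase that comes to 16.3 kcal/mol. Next comes a barrier in electronic energy above the separated molecules at PBE0-D3(BJ)/def2-TZVP//B3LYP-D3(BJ)/def2-SVP in the gas phase that comes to 17.9 kcal/mol. The remaining single point yields a barrier in electronic energy above the separated molecules at ωB97M-V/def2-TZVP//B3LYP-D3(BJ)/def2-SVP in the gas phase that comes to 22.8 kcal/mol.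

Now the reaction energies, which compare the product with the two reactants. The step comes with a reaction energy of -64.6 kcal/mol in electronic energy between the separate, relaxed molecules of the two sides at B3LYP-D3(BJ)/def2-SVP in the gas phase. Next stands a reaction energy of -65.5 kcal/mol in electronic energy between the separate, relaxed molecules of the two sides at PBE0-D3(BJ)/def2-TZVP//B3LYP-D3(BJ)/def2-SVP in the gas phase. The remaining single point yields a reaction energy of -59.0 kcal/mol in electronic energy between the separate, relaxed molecules of the two sides at ωB97M-V/def2-TZVP//B3LYP-D3(BJ)/def2-SVP in the gas phase.

What separates each barrier from the one at the level of the geometry? In electronic energy in the gas phase, the change from B3LYP-D3(BJ)/def2-SVP to PBE0-D3(BJ)/def2-TZVP//B3LYP-D3(BJ)/def2-SVP raises the barrier, counted from the separated molecules, by 1.6 kcal/mol. For the remaining single point, in electronic energy in the gas phase, the change from B3LYP-D3(BJ)/def2-SVP to ωB97M-V/def2-TZVP//B3LYP-D3(BJ)/def2-SVP raises the barrier, counted from the separated molecules, by 6.5 kcal/mol.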